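In `CC(C)(C)[N:1]=[N+:8]=[N-:4].C[C:7](C=O)=[CH2:9]>>CC(C)(C)[N:1]1[N:8]=[N:4][CH2:9][C@@:7]1(C)C=O`, two bonds have to be made, N1-C7 and N4-C9, and no bond breaks as drawn. C7-C9 drops to a single bond. N1-N8 drops to a single bond as well. The new ring has five atoms, N1, N8, N4, C9 and C7, with the tert-butyl group on N1 and the methyl and formyl groups on C7. The step drawn here, read from left to right, is a 1,3-dipolar cycloaddition of an azide to an alkene. In the transition state in the calculation, the formyl group is s-trans to the reacting C7-C9 double bond.

How high does this saddle point stand above the two separated molecules? And how many numbers answer that question once the kinds of energy are told apart? What follows is electronic energy at ωB97M-V/def2-TZVP on geometries from B3LYP-D3(BJ)/def2-SVP in the gas phase, with each barrier counted from the separated molecules, wherever nothing else is named. The bare electronic energy comes first, and for it the calculation finds an 18.9 kcal/mol barrier at ωB97M-V/def2-TZVP//B3LYP-D3(BJ)/def2-SVP in the gas phase, in electronic energy, above the separated molecules.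

Zero-point energy is the next term, and with it the step has a 20.2 kcal/mol barrier at ωB97M-V/def2-TZVP//B3LYP-D3(BJ)/def2-SVP in the gas phase, in electronic energy with zero-point energy, above the separated molecules. Enthalpy comes next, with a 19.6 kcal/mol barrier at ωB97M-V/def2-TZVP//B3LYP-D3(BJ)/def2-SVP in the gas phase, in enthalpy, above the separated molecules. On the same comparison, going from electronic energy to enthalpy at B3LYP-D3(BJ)/def2-SVP in the gas phase moves the barrier, counted from the separated molecules, by 0.7 kcal/mol: the two values count as about the same.

The free energy of activation is the difference in Gibbs free energy between the saddle point and the separated molecules in their standard state, the quantity that enters the rate constant of transition state theory. With every mode treated as harmonic, the same saddle point carries a 33.5 kcal/mol barrier at ωB97M-V/def2-TZVP//B3LYP-D3(BJ)/def2-SVP in the gas phase, in free energy (harmonic, 1 atm), above the separated molecules. Going from electronic energy to free energy (harmonic, 1 atm) at B3LYP-D3(BJ)/def2-SVP in the gas phase raises the barrier, counted from the separated molecules, by 14.6 kcal/mol. The treatment of the low modes is the next choice, and it brings a 33.8 kcal/mol barrier at ωB97M-V/def2-TZVP//B3LYP-D3(BJ)/def2-SVP in the gas phase, in free energy (low modes after Grimme, 1 atm), above the separated molecules.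

The standard state is the remaining choice. On the molar state, the harmonic treatment gives a 31.6 kcal/mol barrier at ωB97M-V/def2-TZVP//B3LYP-D3(BJ)/def2-SVP in the gas phase, in free energy (harmonic, 1 M), above the separated molecules. The low-mode treatment on that state gives a 32.0 kcal/mol barrier at ωB97M-V/def2-TZVP//B3LYP-D3(BJ)/def2-SVP in the gas phase, in free energy (low modes after Grimme, 1 M), above the separated molecules. Going from electronic energy to free energy (low modes after Grimme, 1 M) at B3LYP-D3(BJ)/def2-SVP in the gas phase raises the barrier, counted from the separated molecules, by 13.1 kcal/mol.

The path closes with a reaction energy of -10.9 kcal/mol at B3LYP-D3(BJ)/def2-SVP in the gas phase, in electronic energy, between the minima at the two ends of the path. The step shows a reaction energy of -16.3 kcal/mol at ωB97M-V/def2-TZVP//B3LYP-D3(BJ)/def2-SVP in the gas phase, in electronic energy, between the minima at the two ends of the path.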